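On seeing the structures, the forecaster thought of a sigmatropic rearrangement that would run through a cyclic array of six atoms. The reactant `c1cc([C@@H:3]([O:8][CH:7]=[CH2:6])[CH:1]=[CH2:2])ccn1` is an allyl vinyl ether. C3 carries the pyridyl ring, the oxygen O8 and the vinyl group made of C1 and C2, while O8 carries a second vinyl group made of C7 and C6. The product `c1cc(/[CH:3]=[CH:1]/[CH2:2][CH2:6][CH:7]=[O:8])ccn1` is an aldehyde whose chain ends in an alkene attached to the pyridine ring. Reading one drawing against the other gives the bookkeeping. C6-C2 forms. O8-C3 breaks. C7-O8 rises to a double bond and C3-C1 rises to a double bond. C6-C7 drops to a single bond and C1-C2 drops to a single bond. The transition state asked about has the six reacting atoms in a ring of boat shape.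

The forecaster reasoned that an aryl group on C3 would stabilise whatever partial charge or radical character builds there as the carbon-oxygen bond loosens. It therefore expected the breaking bond to be clearly stretched at the saddle point, while the new carbon-carbon contact should still be long. For the barrier, the forecaster assumed a typical value for an aryl-assisted chair path. It then expected the boat arrangement to cost an extra penalty on top of that value. The forecaster argued that forming a carbonyl group and an alkene conjugated with the ring would make the step energetically favourable. It reasoned that this would pull the saddle point toward the reactant side, but that the stretching of the breaking bond would counter that pull. The guess for the position was therefore a central transition state.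

The geometry comes first in the calculation. The ether bond starts as O8-C3 at 1.42 Å at the reactant end of the path, and the optimised saddle point has O8-C3 at 2.01 Å at the transition state. The forecast of 2.02 Å for O8-C3 came out 0.01 Å too long, which counts as a hit. The other end of the six-membered array is the contact between the two methylene carbons, where the saddle point has C6-C2 at 2.60 Å; in the aldehyde the finished bond is C6-C2 at 1.53 Å at the product end of the path. Regarding that distance, the blind forecast of 2.32 Å for C6-C2 at the transition state came out 0.28 Å too short.

Lengths alone do not say how much of each bond exists, and bond orders take up that question; by bond order is meant the Wiberg bond order in the IAO basis, by charge the IAO charge, at B3LYP-D3(BJ)/def2-SVP. The saddle point shows O8-C3 with a bond order of 0.36 at the transition state and C6-C2 with a bond order of 0.21. Expressed as progress, O8-C3 stands at 62% of its change in bond order, whereas C6-C2 stands at 21% of its change in bond order. The four bonds that only shift their order can be read in the same way: the computed structure has C7-O8 with a bond order of 1.39 and C3-C1 with a bond order of 1.32, and beside them C6-C7 with a bond order of 1.56 and C1-C2 with a bond order of 1.63. Over the pair of bonds that are made and unmade, the two forming and breaking bonds have made 41% of their change in bond order on average. On where the saddle point lies along the path, the blind forecast that the transition state would be central holds: this is a central transition state. As to the course of the path itself, the path has a single stage.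

What remains is the energy, and its convention is stated once: barriers are counted from the minimum at the reactant end of the path; unless something else is named they are given in free energy (low modes after Grimme, 1 M), in the gas phase, at ωB97M-V/def2-TZVP//B3LYP-D3(BJ)/def2-SVP. The rearrangement comes with a -19.8 kcal/mol reaction energy in free energy (low modes after Grimme, 1 M) between the minima at the two ends of the path at ωB97M-V/def2-TZVP//B3LYP-D3(BJ)/def2-SVP in the gas phase. Passing through the boat requires a barrier of 33.8 kcal/mol in free energy (low modes after Grimme, 1 M) above the minimum at the reactant end of the path at ωB97M-V/def2-TZVP//B3LYP-D3(BJ)/def2-SVP in the gas phase. For this height, the blind forecast of 28.0 kcal/mol for the barrier in free energy (low modes after Grimme, 1 M) above the minimum at the reactant end of the path at ωB97M-V/def2-TZVP//B3LYP-D3(BJ)/def2-SVP in the gas phase came out 5.8 kcal/mol too low.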